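Let us start with the bookkeeping, and you can check it against the labelled reaction `[H]/[N:3]=[C:6](\C)C[CH:9](N)[NH2:8]>>[H]/[N:8]=[C:9](\N)C[CH:6](C)[NH2:3]`. Two bonds have to be made and two have to be given up. C6-H9 forms and N3-H8 forms. C9-H9 breaks and N8-H8 breaks. Alongside these transfers, C9-N8 rises to a double bond, and C6-N3 drops to a single bond.

What does that mean for the molecule? Look at the reactant, `[H]/[N:3]=[C:6](\C)C[CH:9](N)[NH2:8]`. It carries an imine at one end, where N3 is doubly bonded to C6, and C6 also holds a methyl group. A methylene group links C6 to C9. C9 bears two amino groups and the hydrogen H9. One of those amino groups is N8, and it carries H8. Both hydrogens leave one end of the chain and arrive at the other: H9 travels from carbon to carbon, H8 from nitrogen to nitrogen. The product is `[H]/[N:8]=[C:9](\N)C[CH:6](C)[NH2:3]`, where the double bond now stands between C9 and N8, and C6 has turned into a saturated carbon with a methyl group, an amino group and the former H9.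

Which atoms take part at the saddle point? N3, C6, H9, C9, N8 and H8, and there they form a ring of six atoms. The methylene bridge is a spectator that holds the two ends within reach.

Now you need an energy, and an energy is always tied to a convention. Here it is: what follows is electronic energy at B3LYP-D3(BJ)/def2-SVP in the gas phase wherever nothing else is named, with each barrier counted from the minimum at the reactant end of the path. The saddle point and the minima on both sides of it were optimised at that level, and every other level is a single point on those structures.

How high is the climb for moving two hydrogens in the same step? For this double transfer the calculation finds a 53.6 kcal/mol barrier in electronic energy above the minimum at the reactant end of the path at B3LYP-D3(BJ)/def2-SVP in the gas phase. And where does the path end? The other side of the saddle point brings a -8.9 kcal/mol reaction energy in electronic energy between the minima at the two ends of the path at B3LYP-D3(BJ)/def2-SVP in the gas phase.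

What is left when the dispersion term is taken away? You then have a 55.3 kcal/mol barrier in electronic energy above the minimum at the reactant end of the path at B3LYP/def2-SVP//B3LYP-D3(BJ)/def2-SVP in the gas phase. Stated as a shift, at B3LYP-D3(BJ)/def2-SVP, in electronic energy, the D3(BJ) dispersion term lowers the barrier, counted from the minimum at the reactant end of the path, by 1.7 kcal/mol. The reaction energy that goes with it is a -8.8 kcal/mol reaction energy in electronic energy between the minima at the two ends of the path at B3LYP/def2-SVP//B3LYP-D3(BJ)/def2-SVP in the gas phase.

What does the next level in line say? Its single points yield a 61.6 kcal/mol barrier in electronic energy above the minimum at the reactant end of the path at M06-2X/def2-TZVP//B3LYP-D3(BJ)/def2-SVP in the gas phase. Against the starting value, going from B3LYP-D3(BJ)/def2-SVP to M06-2X/def2-TZVP//B3LYP-D3(BJ)/def2-SVP, in electronic energy in the gas phase, raises the barrier, counted from the minimum at the reactant end of the path, by 8.0 kcal/mol. For the two ends of the path you read a -8.2 kcal/mol reaction energy in electronic energy between the minima at the two ends of the path at M06-2X/def2-TZVP//B3LYP-D3(BJ)/def2-SVP in the gas phase.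

One level remains. Here the saddle point stands at a 61.2 kcal/mol barrier in electronic energy above the minimum at the reactant end of the path at ωB97M-V/def2-TZVP//B3LYP-D3(BJ)/def2-SVP in the gas phase. Its reaction energy is a -7.8 kcal/mol reaction energy in electronic energy between the minima at the two ends of the path at ωB97M-V/def2-TZVP//B3LYP-D3(BJ)/def2-SVP in the gas phase. As for the shift, going from B3LYP-D3(BJ)/def2-SVP to ωB97M-V/def2-TZVP//B3LYP-D3(BJ)/def2-SVP, in electronic energy in the gas phase, raises the barrier, counted from the minimum at the reactant end of the path, by 7.6 kcal/mol.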